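`[CH2:1]=[S+:4][O-:5].O=C/[CH:3]=[CH:8]/c1ccco1`

Notes to self, drawing first. C3 carries the formyl group and C8 carries the furan ring, and these two carbons share the double bond of the alkene. The furan ring is joined to C8 through a ring carbon next to the ring oxygen. C1 is a bare methylene end, double-bonded to S4. S4 bears the formal positive charge; O5 is bonded to S4 and bears the formal negative charge. So the chain C1, S4, O5 has a carbon at one end, an oxygen at the other and sulfur in the middle. The whole reaction with its labels: `[CH2:1]=[S+:4][O-:5].O=C/[CH:3]=[CH:8]/c1ccco1>>O=C[C@@H:3]1[O:5][S:4][CH2:1][C@H:8]1c1ccco1`

As drawn, from left to right, this step is a 1,3-dipolar cycloaddition of a sulfine (a thiocarbonyl oxide) to an alkene.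

Two bonds form, C1-C8 and O5-C3. C1-C8 ties the methylene end to the carbon with the furan ring; O5-C3 ties the oxygen to the carbon with the formyl group. In the drawing C1-S4 drops to a single bond and C8-C3 drops to a single bond. The formal charges on S4 and O5 are gone on the product side. The product as drawn has a five-membered ring of one sulfur, one oxygen and three carbons, and its formyl group and furan ring stay on as substituents.

Now the numbers. For everything from here on, energies are given in electronic energy at B3LYP-D3(BJ)/def2-SVP in the gas phase, unless something else is named, and a barrier is counted from the complex of the two partners. The path computed for this step runs through the endo saddle point. The charges are IAO charges and the bond orders are of Wiberg's kind, in the IAO basis.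

The atoms to watch are C1 and C8, and O5 and C3. Computed along the path, at 2% of the stretch of the path in which the bonds change the electronic energy at B3LYP-D3(BJ)/def2-SVP in the gas phase is 10.7 kcal/mol above the complex of the two partners, with C1-C8 at 2.70 Å (bond order 0.06), O5-C3 at 2.52 Å (0.05).

Where does the transition state lie? On this path, the transition state comes at 45% of the stretch of the path in which the bonds change.

How high does it stand? The calculation gives a 21.8 kcal/mol barrier in electronic energy above the complex of the two partners at B3LYP-D3(BJ)/def2-SVP in the gas phase, and beside it a 28.2 kcal/mol barrier in electronic energy above the complex of the two partners at ωB97M-V/def2-TZVP//B3LYP-D3(BJ)/def2-SVP in the gas phase.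

How far have the bond changes come there? Judged by how far the bond changes have come, the transition state is early. Along the path the bonds change in one stage.

Look again at C1-C8 and O5-C3. On the computed path, at 49% of the stretch of the path in which the bonds change the electronic energy at B3LYP-D3(BJ)/def2-SVP in the gas phase is 21.6 kcal/mol above the complex of the two partners, with C1-C8 at 2.12 Å (bond order 0.47), O5-C3 at 2.09 Å (0.37). In the calculation, the point at 49% of that stretch is not the path's end: its energy stands 46.7 kcal/mol above the minimum at the product end of the path. For the whole step the calculation finds a reaction energy of -25.1 kcal/mol in electronic energy between the minima at the two ends of the path at B3LYP-D3(BJ)/def2-SVP in the gas phase.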